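A: In `C[C@@]1(C2CC2)C[C@:8]2(C)[N:9]=[CH:2][C@H:4]1[N:6]=[N:1]2>>C[C@@]1(C2CC2)C[C:8](C)=[N:9][CH:2]=[CH:4]1.[N:6]#[N:1]` the bonds to break are C8-N1 and N6-C4. Everything else is a change of bond order among atoms already joined to each other.

B: Where do those two bonds sit in the reactant?

A: C8 and C4 are the bridgeheads of a bicycle, and three bridges of two atoms each run between them. One bridge is N1 and N6, doubly bonded to each other. The second is N9 and C2, also doubly bonded, with N9 on C8 and C2 on C4. The third is a methylene on C8 and a quaternary carbon on C4, and that carbon carries a methyl group and a cyclopropyl group.

B: And what else stands on the bridgeheads?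

A: C8 carries a methyl group and C4 carries a hydrogen. C2 carries a hydrogen too.

B: So the nitrogen bridge is cut at both ends?

A: Yes. C8-N1 breaks at one end and N6-C4 breaks at the other, and the two nitrogens leave as `[N:6]#[N:1]`. N1-N6 rises to a triple bond.

B: What happens in the bridge that stays?

A: C8-N9 rises to a double bond, C4-C2 rises to a double bond, and C2-N9 drops to a single bond. The product is `C[C:8]1=[N:9][CH:2]=[CH:4][C@](C)(C2CC2)C1`, a ring of six atoms: C8, N9, C2, C4, the quaternary carbon and the methylene.

B: Do the six changing bonds share a ring in the reactant?

A: They do: C8, N1, N6, C4, C2 and N9 make up one six-membered ring of the bicycle, and each of its six bonds changes. The cyclopropyl ring and both methyl groups carry no changing bond.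

B: And the stereocentres?

A: The reactant has three: C8, C4 and the quaternary carbon. The product keeps the quaternary carbon as its one stereocentre. No atom bears a formal charge in any of the three drawn structures.

B: How high is the barrier to cutting the nitrogen bridge?

A: Energies are electronic, at B3LYP-D3(BJ)/def2-SVP; the barrier is counted from the minimum at the reactant end of the path; each number in a solvent rests on single points at the gas-phase geometries and is set against the gas phase; 0.5 kcal/mol or less counts as about the same.

B: For this loss of the nitrogen bridge the calculation gives a barrier of 6.6 kcal/mol in the gas phase.

A: In the conductor-like model acetonitrile raises the barrier by 1.7 kcal/mol and toluene raises it by 0.9 kcal/mol.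

B: In SMD acetonitrile raises the barrier by 2.0 kcal/mol and toluene raises it by 0.9 kcal/mol.

A: For each solvent the two continuum models, the conductor-like one and SMD, give barriers within 0.5 kcal/mol of each other.

B: Charges are IAO charges.

A: The labelled atoms are the bridgeheads C8 and C4, N1 and N6 of the nitrogen bridge, and N9 and C2 of the second bridge; at them C8-N1 and N6-C4 break, C8-N9 and C4-C2 rise to double bonds, N1-N6 rises to a triple bond, and C2-N9 drops to a single bond.

B: At the transition state the labelled atoms bear about as much charge, signs aside, as at the reactant end of the path. Of every 100 steps computed alike whose labelled atoms bear about as much charge, signs aside, at the transition state, acetonitrile in the conductor-like model lowers the barrier in 54, leaves it about the same in 33 and raises it in 13: this step is one of the 13 with the higher barrier; in SMD acetonitrile raises this step's barrier.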